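Read the step as drawn, `COc1ccc([C:5]#[N+:6][CH2-:9])cc1.FC(F)(F)[CH:1]=[CH2:3]>>COc1ccc([C:5]2=[N:6][CH2:9][CH2:3][C@H:1]2C(F)(F)F)cc1`, from its reacting atoms. A para-methoxyphenyl group sits on C5, two hydrogens on C9, a trifluoromethyl group and one hydrogen on C1, and two hydrogens on C3.

The step drawn here, read from left to right, is a 1,3-dipolar cycloaddition of a nitrile ylide to an alkene.

What are the two molecules on the left? The nitrile ylide `COc1ccc([C:5]#[N+:6][CH2-:9])cc1` joins C5 to N6 by a triple bond. N6 bears the formal positive charge, and C9, the methylene end attached to N6, bears the formal negative charge. The alkene `FC(F)(F)[CH:1]=[CH2:3]` has its double bond between C1 and C3.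

What stands on the right? There is one neutral molecule, `COc1ccc([C:5]2=[N:6][CH2:9][CH2:3][C@H:1]2C(F)(F)F)cc1`. It holds a five-membered ring with one nitrogen atom. In this molecule C5 and N6 are joined by a double bond, and C1 is the one stereocentre drawn, with a single configuration. C1 is bonded to C5, C3, the trifluoromethyl group and one hydrogen, while C3 and C9 are two neighbouring methylene groups.

Which bonds are new, and which are gone? Two bonds form: C5-C1 joins the carbon bearing the aryl group to the carbon bearing the trifluoromethyl group, and C9-C3 joins the methylene end of the ylide to the methylene end of the alkene. No bond breaks outright. C1-C3 drops to a single bond, the triple bond between C5 and N6 becomes a double bond, and both formal charges are gone.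

One set of geometries, optimised at B3LYP-D3(BJ)/def2-SVP, serves both levels; the energies are electronic, in the gas phase; a reaction energy is the difference between the separate, relaxed molecules of the two sides. This step's reaction energy reads -74.6 kcal/mol at B3LYP-D3(BJ)/def2-SVP and -67.3 kcal/mol at B3LYP-D3(BJ)/def2-TZVP: the reaction energy shifts by +7.3 kcal/mol. Within the class, over 262 counted steps, the median shift is +4.9 kcal/mol and eight of ten fall between +4.1 kcal/mol and +5.8 kcal/mol; this step is among those counted and lies over that span. For a further step of this class, the class's rule gives its reaction energy at B3LYP-D3(BJ)/def2-TZVP as the one at B3LYP-D3(BJ)/def2-SVP plus 4.9 kcal/mol; the margin is 0.9 kcal/mol (how far the span above reaches from its median); such a margin covers the move from one level to the other and says nothing of the error left at the second. On this step: -74.6 kcal/mol plus 4.9 kcal/mol gives -69.7 kcal/mol; the value computed at B3LYP-D3(BJ)/def2-TZVP is -67.3 kcal/mol; 2.4 kcal/mol apart, outside the margin. With the geometries unchanged, a better level, ωB97M-V/def2-TZVP, gives this step a reaction energy of -79.1 kcal/mol.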